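Student: What barrier does the calculation give for `F[C@@H:4]1[CH:8]=[CH:7][O:3]1>>F/[CH:4]=[CH:8]/[CH:7]=[O:3]`, and how far does that number differ from one level to another?

Start with the bonds. O3-C4 breaks, O3-C7 rises to a double bond, C8-C4 rises to a double bond, and C7-C8 drops to a single bond. In the drawn reactant, O3 is joined to C4 and C7, C7 to C8, and C8 to C4, so these four atoms make a four-membered ring. The fluorine is on C4 on both sides of the arrow. Once O3-C4 is gone, the ring is gone, and an open chain runs from C4 through C8 and C7 to O3.

As drawn, from left to right, this step is a four-electron ring opening of a 2H-oxete.

The saddle point and the minima on both sides were optimised at B3LYP-D3(BJ)/def2-SVP in the gas phase, and every other level here is a single point on those geometries. That leaves three questions. How high is the barrier at each level? What reaction energy does each level give? How far does each level's barrier lie from the one at the geometry's own level?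

Energies are given in electronic energy at B3LYP-D3(BJ)/def2-SVP in the gas phase, unless something else is named, and a barrier is counted from the reactant at its lowest located minimum.

We begin where the geometry was found: the step faces an 18.5 kcal/mol barrier in electronic energy above the reactant at its lowest located minimum at B3LYP-D3(BJ)/def2-SVP in the gas phase. The next single point gives an 18.8 kcal/mol barrier in electronic energy above the reactant at its lowest located minimum at B3LYP/def2-SVP//B3LYP-D3(BJ)/def2-SVP in the gas phase. Third in line stands a 17.6 kcal/mol barrier in electronic energy above the reactant at its lowest located minimum at B3LYP-D3(BJ)/6-31G(d)//B3LYP-D3(BJ)/def2-SVP in the gas phase. A new functional now enters, and the calculation yields a 24.5 kcal/mol barrier in electronic energy above the reactant at its lowest located minimum at M06-2X/6-31G(d)//B3LYP-D3(BJ)/def2-SVP in the gas phase. Its partner in the series has a 24.2 kcal/mol barrier in electronic energy above the reactant at its lowest located minimum at M06-2X/def2-TZVP//B3LYP-D3(BJ)/def2-SVP in the gas phase. The series closes with a 22.7 kcal/mol barrier in electronic energy above the reactant at its lowest located minimum at ωB97X-D/def2-SVP//B3LYP-D3(BJ)/def2-SVP in the gas phase.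

Now the two ends of the step, taken in the same order. The series opens with a reaction energy of -26.8 kcal/mol in electronic energy between the separate, relaxed molecules of the two sides at B3LYP-D3(BJ)/def2-SVP in the gas phase. The next two entries are a reaction energy of -26.5 kcal/mol in electronic energy between the separate, relaxed molecules of the two sides at B3LYP/def2-SVP//B3LYP-D3(BJ)/def2-SVP in the gas phase and a reaction energy of -26.8 kcal/mol in electronic energy between the separate, relaxed molecules of the two sides at B3LYP-D3(BJ)/6-31G(d)//B3LYP-D3(BJ)/def2-SVP in the gas phase. Then come a reaction energy of -21.4 kcal/mol in electronic energy between the separate, relaxed molecules of the two sides at M06-2X/6-31G(d)//B3LYP-D3(BJ)/def2-SVP in the gas phase and a reaction energy of -22.1 kcal/mol in electronic energy between the separate, relaxed molecules of the two sides at M06-2X/def2-TZVP//B3LYP-D3(BJ)/def2-SVP in the gas phase. The last entry is a reaction energy of -22.6 kcal/mol in electronic energy between the separate, relaxed molecules of the two sides at ωB97X-D/def2-SVP//B3LYP-D3(BJ)/def2-SVP in the gas phase.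

That brings us to your second question, and we can set each barrier against the one at the geometry's own level. For the first single point, going from B3LYP-D3(BJ)/def2-SVP to B3LYP/def2-SVP//B3LYP-D3(BJ)/def2-SVP, in electronic energy in the gas phase, moves the barrier, counted from the reactant at its lowest located minimum, by 0.3 kcal/mol, which counts as about the same. For the second, going from B3LYP-D3(BJ)/def2-SVP to B3LYP-D3(BJ)/6-31G(d)//B3LYP-D3(BJ)/def2-SVP, in electronic energy in the gas phase, moves the barrier, counted from the reactant at its lowest located minimum, by 1.0 kcal/mol, which counts as about the same. With the third, going from B3LYP-D3(BJ)/def2-SVP to M06-2X/6-31G(d)//B3LYP-D3(BJ)/def2-SVP, in electronic energy in the gas phase, raises the barrier, counted from the reactant at its lowest located minimum, by 6.0 kcal/mol. With the fourth, going from B3LYP-D3(BJ)/def2-SVP to M06-2X/def2-TZVP//B3LYP-D3(BJ)/def2-SVP, in electronic energy in the gas phase, raises the barrier, counted from the reactant at its lowest located minimum, by 5.7 kcal/mol. And with the fifth, going from B3LYP-D3(BJ)/def2-SVP to ωB97X-D/def2-SVP//B3LYP-D3(BJ)/def2-SVP, in electronic energy in the gas phase, raises the barrier, counted from the reactant at its lowest located minimum, by 4.2 kcal/mol.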